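Look with me at the two molecules as they are drawn. The first is `C[N-:1][N+:6]#[C:5]C(F)(F)F`. Its reacting atoms are N1, N6 and C5, three in a row. N1 carries a methyl group and the formal negative charge, N6 in the middle carries the formal positive charge, and C5 bears the trifluoromethyl group. The second molecule is `CC[C:7](C)=[CH2:2]`. What sits on its double bond? C2 is a plain methylene end, while C7 holds a methyl group and an ethyl group.

Now read the product, `CC[C@:7]1(C)[C:5](C(F)(F)F)=[N:6][N:1](C)[CH2:2]1`. Two bonds form: C5-C7 is a new bond, and N1-C2 is a new bond. C7-C2 drops to a single bond. The triple bond drawn between C5 and N6 ends as a double bond. The product holds a ring of five atoms as drawn, and C7 in it has four different carbon neighbours, so it is a stereocentre. At the saddle point the reacting atoms form a ring of five atoms.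

The saddle point and the minima on both sides were optimised at B3LYP-D3(BJ)/def2-SVP, and every other level is a single point on those geometries. So here are your questions. How high is the barrier at the level of the geometries? What does each of the other levels give for it, and for the reaction energy?

One convention before any energy: what follows is electronic energy at B3LYP-D3(BJ)/def2-SVP in the gas phase wherever nothing else is named, with each barrier counted from the separated molecules.

Take the barriers in turn: on the geometries optimised at B3LYP-D3(BJ)/def2-SVP, the saddle point's and those of the minima on both sides, the barrier in electronic energy above the separated molecules in the gas phase comes to 3.5 kcal/mol at B3LYP-D3(BJ)/def2-SVP, 8.2 kcal/mol at M06-2X/6-311+G(d,p) and 10.7 kcal/mol at ωB97X-D/def2-TZVP.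

And the reaction energies? At the level of the geometries you find a reaction energy in electronic energy between the separate, relaxed molecules of the two sides at B3LYP-D3(BJ)/def2-SVP in the gas phase that comes to -68.9 kcal/mol. Next in line comes a reaction energy in electronic energy between the separate, relaxed molecules of the two sides at M06-2X/6-311+G(d,p)//B3LYP-D3(BJ)/def2-SVP in the gas phase that comes to -73.5 kcal/mol. The third level yields a reaction energy in electronic energy between the separate, relaxed molecules of the two sides at ωB97X-D/def2-TZVP//B3LYP-D3(BJ)/def2-SVP in the gas phase that comes to -69.4 kcal/mol.

How far does each barrier stand from that of the geometries' own level? As for the second level, going from B3LYP-D3(BJ)/def2-SVP to M06-2X/6-311+G(d,p)//B3LYP-D3(BJ)/def2-SVP, in electronic energy in the gas phase, raises the barrier, counted from the separated molecules, by 4.7 kcal/mol. As for the third, going from B3LYP-D3(BJ)/def2-SVP to ωB97X-D/def2-TZVP//B3LYP-D3(BJ)/def2-SVP, in electronic energy in the gas phase, raises the barrier, counted from the separated molecules, by 7.1 kcal/mol.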